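Two molecules enter this case, and the groups on their reacting atoms can be read straight from the drawing: `C1CC[CH:5]=[N+:6]([O-:9])C1.C[N:4]=[CH2:7]>>C[N:4]1[C@@H:5]2CCCC[N:6]2[O:9][CH2:7]1`. The step drawn here, read from left to right, is a 1,3-dipolar cycloaddition of a nitrone to an imine. The nitrone `C1CC[CH:5]=[N+:6]([O-:9])C1` is a six-membered ring made up of N6, C5 and four methylene carbons. C5 carries one hydrogen and one ring methylene, and a double bond joins it to N6. N6 carries the formal positive charge, a second ring methylene and O9, which bears the formal negative charge. No substituent stands on C5 apart from the ring itself. The imine `C[N:4]=[CH2:7]` is open-chain: N4 carries a methyl group, and C7 is a methylene end with two hydrogens, joined to N4 by a double bond. Between these two molecules two new bonds form: C5-N4 and O9-C7. In the same step C5-N6 drops to a single bond, and N4-C7 drops to a single bond. At the saddle point the reacting atoms form a ring of five atoms, with an endo shape. The product `C[N:4]1[CH2:7][O:9][N:6]2CCCC[C@@H:5]12` holds a new five-membered ring of N4, C5, N6, O9 and C7, and this ring shares the C5-N6 bond with the original six-membered ring. C5 now bears its hydrogen, N4, N6 and the ring methylene, and it is drawn with a defined configuration. The formal charges on N6 and O9 are gone, N4 keeps its methyl group, and C7 stands between O9 and N4. On geometries from B3LYP-D3(BJ)/def2-SVP throughout: electronic energies in the gas phase, with barriers from the separated molecules. From M06-2X/def2-TZVP to ωB97M-V/def2-TZVP this step's barrier goes from 8.4 kcal/mol to 7.6 kcal/mol: by -0.8 kcal/mol. Eight of ten of the 56 steps of its class computed alike show a move between -1.1 kcal/mol and -0.2 kcal/mol, with a median of -0.7 kcal/mol: this step lies inside that span. A next step of this class computed alike: its barrier at M06-2X/def2-TZVP plus the class's median, give or take 0.5 kcal/mol, is what to expect at ωB97M-V/def2-TZVP: it held in eight of ten or more of these steps. This step's own sum, 7.7 kcal/mol, misses its barrier at ωB97M-V/def2-TZVP by 0.1 kcal/mol: within the allowance; taken as it is, the barrier at M06-2X/def2-TZVP misses that at ωB97M-V/def2-TZVP by 0.8 kcal/mol; this step is itself among the 56 steps counted.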